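What exactly is the barrier of this step, if one saddle point can be quoted as several different numbers?

Start with the bonds. In `CC(C)(C)/[C:9](C)=[S+:7]/[O-:1].CC(=O)[C:6]#[CH:3]>>CC(=O)[C:6]1=[CH:3][O:1][S:7][C@@:9]1(C)C(C)(C)C`, C9-C6 and O1-C3 form, C9-S7 drops to a single bond, and C6-C3 drops from a triple to a double bond. S7-O1 is drawn as a single bond on both sides. C9 carries a methyl group and a tert-butyl group, C6 carries the acetyl group, and the product ring holds C6, C3, O1, S7 and C9, five atoms in all. The step drawn here, read from left to right, is a 1,3-dipolar cycloaddition of a sulfine (a thiocarbonyl oxide) to an alkyne.

How high does the saddle point stand above the starting molecules? Does that height stay put when one kind of energy is exchanged for another, and when another level of theory is applied to the same structures?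

We need a convention before any figure can mean anything. Unless something else is named, an energy here is an electronic energy at ωB97M-V/def2-TZVP on geometries from B3LYP-D3(BJ)/def2-SVP in the gas phase, and a barrier is counted from the separated molecules. On that footing, this step has a 19.2 kcal/mol barrier in electronic energy above the separated molecules at ωB97M-V/def2-TZVP//B3LYP-D3(BJ)/def2-SVP in the gas phase.

Now walk along the kinds of energy, starting from that bare figure. The next stop is a 20.6 kcal/mol barrier in electronic energy with zero-point energy above the separated molecules at ωB97M-V/def2-TZVP//B3LYP-D3(BJ)/def2-SVP in the gas phase. Seen as a shift, going from electronic energy to electronic energy with zero-point energy at B3LYP-D3(BJ)/def2-SVP in the gas phase raises the barrier, counted from the separated molecules, by 1.4 kcal/mol.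

The enthalpy of activation is the heat taken up at constant pressure in carrying the reactants to the transition state. Here the step shows a 19.7 kcal/mol barrier in enthalpy above the separated molecules at ωB97M-V/def2-TZVP//B3LYP-D3(BJ)/def2-SVP in the gas phase. Put as a shift, going from electronic energy to enthalpy at B3LYP-D3(BJ)/def2-SVP in the gas phase moves the barrier, counted from the separated molecules, by 0.5 kcal/mol, which counts as about the same.

Free energy comes next, and the harmonic form gives a 34.7 kcal/mol barrier in free energy (harmonic, 1 atm) above the separated molecules at ωB97M-V/def2-TZVP//B3LYP-D3(BJ)/def2-SVP in the gas phase. In terms of the shift, going from electronic energy to free energy (harmonic, 1 atm) at B3LYP-D3(BJ)/def2-SVP in the gas phase raises the barrier, counted from the separated molecules, by 15.5 kcal/mol. The treatment of the low modes is the next thing to vary, and it yields a 34.9 kcal/mol barrier in free energy (low modes after Grimme, 1 atm) above the separated molecules at ωB97M-V/def2-TZVP//B3LYP-D3(BJ)/def2-SVP in the gas phase. Counted as a shift, going from electronic energy to free energy (low modes after Grimme, 1 atm) at B3LYP-D3(BJ)/def2-SVP in the gas phase raises the barrier, counted from the separated molecules, by 15.7 kcal/mol.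

The standard state comes last. In the harmonic treatment the step now shows a 32.8 kcal/mol barrier in free energy (harmonic, 1 M) above the separated molecules at ωB97M-V/def2-TZVP//B3LYP-D3(BJ)/def2-SVP in the gas phase. As a shift, going from electronic energy to free energy (harmonic, 1 M) at B3LYP-D3(BJ)/def2-SVP in the gas phase raises the barrier, counted from the separated molecules, by 13.6 kcal/mol. The same change of standard state on the other treatment gives a 33.0 kcal/mol barrier in free energy (low modes after Grimme, 1 M) above the separated molecules at ωB97M-V/def2-TZVP//B3LYP-D3(BJ)/def2-SVP in the gas phase. For that case, going from electronic energy to free energy (low modes after Grimme, 1 M) at B3LYP-D3(BJ)/def2-SVP in the gas phase raises the barrier, counted from the separated molecules, by 13.8 kcal/mol.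

So much for the kinds of energy. Now keep the structures fixed and vary only the level. On the geometries optimised at B3LYP-D3(BJ)/def2-SVP, the saddle point's and those of the minima on both sides, the barrier in electronic energy above the separated molecules in the gas phase comes to 4.8 kcal/mol at B3LYP-D3(BJ)/def2-SVP, 9.5 kcal/mol at M06-2X/6-31G(d), 13.8 kcal/mol at PBE0-D3(BJ)/def2-TZVP, 14.7 kcal/mol at ωB97X-D/6-311+G(d,p) and 19.2 kcal/mol at ωB97M-V/def2-TZVP. Each of the other levels can also be set beside the level of the geometries themselves, one at a time. Taking the first of them, set against B3LYP-D3(BJ)/def2-SVP, M06-2X/6-31G(d)//B3LYP-D3(BJ)/def2-SVP raises the barrier, counted from the separated molecules, by 4.8 kcal/mol, both in electronic energy in the gas phase. Next, set against B3LYP-D3(BJ)/def2-SVP, PBE0-D3(BJ)/def2-TZVP//B3LYP-D3(BJ)/def2-SVP raises the barrier, counted from the separated molecules, by 9.0 kcal/mol, both in electronic energy in the gas phase. And then set against B3LYP-D3(BJ)/def2-SVP, ωB97X-D/6-311+G(d,p)//B3LYP-D3(BJ)/def2-SVP raises the barrier, counted from the separated molecules, by 9.9 kcal/mol, both in electronic energy in the gas phase.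

That leaves the place where the step leads, the ring `CC(=O)C1=COS[C@@]1(C)C(C)(C)C`. The step has a -46.3 kcal/mol reaction energy in electronic energy between the minima at the two ends of the path at ωB97M-V/def2-TZVP//B3LYP-D3(BJ)/def2-SVP in the gas phase. It has a -54.9 kcal/mol reaction energy in electronic energy between the minima at the two ends of the path at B3LYP-D3(BJ)/def2-SVP in the gas phase.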